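`C[C@H:7]1[CH:1]=[C:3](c2ccc(F)cc2)[CH2:9][S:6]1(=O)=O`

C7-S6 and C9-S6 are the two bonds that have to break in `C[C@H:7]1[CH:1]=[C:3](c2ccc(F)cc2)[CH2:9][S:6]1(=O)=O>>C/[CH:7]=[CH:1]/[C:3](c1ccc(F)cc1)=[CH2:9].O=[S:6]=O`. As drawn, from left to right, this step is a cheletropic loss of sulfur dioxide from a 3-sulfolene to a diene. The reactant, `C[C@H:7]1[CH:1]=[C:3](c2ccc(F)cc2)[CH2:9][S:6]1(=O)=O`, is built on a five-membered ring of C7, C1, C3, C9 and S6. S6 is a sulfone sulfur: it carries two oxygens, each drawn with a double bond, and its two ring bonds run to C7 and to C9. C7 is a stereocentre, drawn with one definite configuration, and bears a methyl group and one hydrogen besides its ring bonds to S6 and C1. C9 is a plain methylene carbon with two hydrogens, joined to S6 and C3. The ring's one carbon-carbon double bond is C1-C3. C1 bears one hydrogen, and C3 bears a para-fluorophenyl group, whose fluorine stands opposite the point of attachment on the benzene ring. That benzene ring lies outside the list of bonds that change. No two atoms that start apart have to be joined in this step: everything new is made from bonds already present in the ring. S6 leaves with both its oxygens as `O=S=O`. In `[CH2:9]=[C:3](/[CH:1]=[CH:7]/C)c1ccc(F)cc1` the ring is gone and an open chain of four carbons remains: C7-C1 rises to a double bond, drawn trans, C3-C9 rises to a double bond, and C1-C3 drops to a single bond. C7 now bears its methyl group and hydrogen on a flat alkene carbon, the stereocentre is gone, and C9 is a terminal methylene beside the aryl-bearing C3.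

Electronic energies in the gas phase, barriers from the reactant at its lowest located minimum; both levels on geometries from B3LYP-D3(BJ)/def2-SVP. This step's barrier is 30.6 kcal/mol at M06-2X/def2-TZVP and 32.4 kcal/mol at ωB97M-V/def2-TZVP: it moves by +1.8 kcal/mol. Over 477 steps of the class, computed alike, that change has a median of +2.1 kcal/mol; its middle eight tenths run from +1.7 kcal/mol to +2.7 kcal/mol: this step lies inside that span. What to allow for on a next step of this class computed alike: 0.6 kcal/mol around the barrier at M06-2X/def2-TZVP with the class's median added, as in eight of ten or more of these steps. Held against this step: the sum, 32.7 kcal/mol, lies 0.3 kcal/mol from the barrier at ωB97M-V/def2-TZVP, 32.4 kcal/mol: inside the allowance.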